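Both reactants are five-membered rings of four nitrogens and one carbon. The difluoromethyl member is drawn as `FC(F)[n:9]1[n:7][cH:5][n:4][n:8]1>>FC(F)[N-:9][N+:7]#[CH:5].[N:4]#[N:8]`, and the other member of the pair is `COC(=O)c1ccc(-[n:9]2[n:7][cH:5][n:4][n:8]2)cc1`. Each ring bears its one substituent on N9, and the two reactions differ in that group alone: a difluoromethyl group in one, a 4-(methoxycarbonyl)phenyl group in the other. N9 is itself a reacting atom. The bonds N9-N8 and C5-N4 break, N4 and N8 leave as dinitrogen, and N9, N7 and C5 remain as an open chain, `[CH:5]#[N+:7][N-:9]C(F)F` in the first case. That chain is drawn with a formal negative charge on N9, a formal positive charge on N7 and a triple bond from N7 to C5.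

From these structures one would expect the group on N9 to decide the difference between the two members. The forecaster reasoned that N9 would be gaining negative charge on the way to the transition state. It argued that the aryl ring should spread that charge and that the ester group should pull it further onto its carbonyl oxygen. The forecaster mistakenly thought that the difluoromethyl group would offer just an inductive pull through a saturated carbon and that its fluorine lone pairs would repel the growing lone pair on N9; in fact fluorines on the adjacent carbon stabilise such a lone pair, by negative hyperconjugation as well as by induction. The forecaster concluded that the 4-(methoxycarbonyl)phenyl member would have the lower barrier; it also guessed the size of the gap.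

Here the level is ωB97M-V/def2-TZVP//B3LYP-D3(BJ)/def2-SVP in the gas phase, energies are told in electronic energy and a barrier is measured from the reactant at its lowest located minimum, save where something else is named. The blind forecast that the 4-(methoxycarbonyl)phenyl member would have the lower barrier does not hold: the barrier in electronic energy above the reactant at its lowest located minimum at ωB97M-V/def2-TZVP//B3LYP-D3(BJ)/def2-SVP in the gas phase for the 4-(methoxycarbonyl)phenyl member, 47.1 kcal/mol, is higher than that for the difluoromethyl member, 43.4 kcal/mol. Between the two members, the barrier in electronic energy above the reactant at its lowest located minimum at ωB97M-V/def2-TZVP//B3LYP-D3(BJ)/def2-SVP in the gas phase of the 4-(methoxycarbonyl)phenyl member lies 3.7 kcal/mol above that of the difluoromethyl member. On the size of that gap, the blind forecast of 4.0 kcal/mol for the gap by which the 4-(methoxycarbonyl)phenyl member would lie below the other, both barriers taken in electronic energy above the reactant at its lowest located minimum at ωB97M-V/def2-TZVP//B3LYP-D3(BJ)/def2-SVP in the gas phase, came out 7.7 kcal/mol too large.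

The transition state of each member comes next. The bond to ask about is N9-N8, on the atom that bears the changed group, and then C5-N4, which shares no atom with it. Bond orders are Wiberg bond orders in the IAO basis, at B3LYP-D3(BJ)/def2-SVP. For these two bonds, the two members are about the same in the C5-N4 distance, the N9-N8 distance, the share of its change in bond order that C5-N4 has made and the share of its change in bond order that N9-N8 has made, all at the transition state. As to the place of the saddle point on the path, the transition state is late in both members.

At the end of the step, with dinitrogen and the open chain apart, the reaction energy in electronic energy between the separate, relaxed molecules of the two sides at ωB97M-V/def2-TZVP//B3LYP-D3(BJ)/def2-SVP in the gas phase for the difluoromethyl member, 16.3 kcal/mol, is lower than that for the 4-(methoxycarbonyl)phenyl member, 21.1 kcal/mol. One comparison remains, on the barriers: the barrier in electronic energy above the reactant at its lowest located minimum at B3LYP-D3(BJ)/def2-SVP in the gas phase for the difluoromethyl member, 37.8 kcal/mol, is lower than that for the 4-(methoxycarbonyl)phenyl member, 39.4 kcal/mol.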